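`COC(=O)[CH:3]=[N+:7]=[N-:5].CCO[C:4]#[CH:6]>>CCO[C:4]1=[CH:6][C@@H:3](C(=O)OC)[N:7]=[N:5]1`

`[CH2:3]=[N+:7]=[N-:5].CCO[C:4]#[CH:6]>>CCO[C:4]1=[CH:6][CH2:3][N:7]=[N:5]1`

The two reactions shown share their class: either one, taken from left to right as drawn, is a 1,3-dipolar cycloaddition of a diazo compound to an alkyne.

One group is changed, and it sits on C3: a methoxycarbonyl group in the methoxycarbonyl member, a hydrogen in the hydrogen member. The left-hand side of each reaction is two separate molecules. One is the diazo compound, with the chain C3, N7, N5, a formal plus charge on N7 and a formal minus charge on N5. The other, in both members, is ethoxyacetylene, with the ethoxy group on C4 and a hydrogen on C6. The right-hand side of each reaction is one molecule, a five-membered ring of C3, C6, C4, N5 and N7. The drawing has two new bonds for both members: C3-C6 forms and N5-C4 forms, and these close the ring. C3-N7 drops to a single bond. C6-C4 is drawn triple on the left and double on the right. No bond between labelled atoms is gone outright; what is gone is the pair of formal charges on N7 and N5. The changed group stands directly on an atom whose bonds change: on the left on C3 of the diazo chain, on the right on ring atom C3, bonded to both C6 and N7.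

Either member's reaction energy is a difference between the separate, relaxed molecules of the two sides: right-hand side less left-hand side; which member has the lower, that is the more negative, reaction energy is said only for differences above 1.0 kcal/mol; the structures of reactants and products were optimised once, at B3LYP-D3(BJ)/def2-SVP, and both levels use them; only the level changes; the reaction energies stay electronic and in the gas phase.

For the reaction energy at B3LYP/def2-SVP the calculation returns -49.0 kcal/mol for the methoxycarbonyl member and -59.6 kcal/mol for the hydrogen member; the hydrogen member's reaction energy is the lower of the two, by 10.6 kcal/mol.

The reaction energies at B3LYP-D3(BJ)/def2-SVP are -54.7 kcal/mol (the methoxycarbonyl member) and -64.1 kcal/mol (the hydrogen member), so that the hydrogen member lies 9.4 kcal/mol lower.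

Run the hydrogen member's reaction forwards and the methoxycarbonyl member's backwards, on paper: the energy of that exchange is the hydrogen member's reaction energy less the methoxycarbonyl member's.

From B3LYP/def2-SVP to B3LYP-D3(BJ)/def2-SVP, -5.7 kcal/mol is the shift of the methoxycarbonyl member's reaction energy and -4.5 kcal/mol that of the hydrogen member's; with its sign, the difference is -10.6 kcal/mol before and -9.4 kcal/mol after the change, 1.2 kcal/mol apart.

For 329 pairs from 315 reactions of the class, 0.7 kcal/mol is the median size of a difference's change, 6.8 kcal/mol that of a reaction energy's shift; in eight pairs out of ten the change is 1.7 kcal/mol or less; a lower member can be named at B3LYP/def2-SVP in 241 pairs: at B3LYP-D3(BJ)/def2-SVP the same member is lower in 218, the other in 5, and the call is too close in 18; that count includes this pair.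

On a further pair from this class, the difference at B3LYP-D3(BJ)/def2-SVP can be put equal to the one at B3LYP/def2-SVP, a rule that is off by 1.7 kcal/mol or less eight times out of ten; of the 241 ranked pairs the ranking survives in 218; single reaction energies are shifted at least twice as much, 6.8 kcal/mol against 0.7 kcal/mol in the median; the accuracy of either level is not what these counts test.

This pair's own difference changes by 1.2 kcal/mol between the two settings, within the rule's 1.7 kcal/mol; and the hydrogen member keeps the lower reaction energy from B3LYP/def2-SVP to B3LYP-D3(BJ)/def2-SVP.

How often such an estimate holds was counted on some computed cases of the class; for further cases it may hold less often.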